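The bonds to be made and broken stand in the labels of the reaction as drawn: `Fc1ccc([N:4]=[N+:8]=[N-:7])cc1.NC(=O)[CH:1]=[CH2:3]>>NC(=O)[C@H:1]1[N:7]=[N:8][N:4](c2ccc(F)cc2)[CH2:3]1`. As drawn, from left to right, this step is a 1,3-dipolar cycloaddition of an azide to an alkene.

What are the two molecules? The azide is a chain of three nitrogens, N4, N8 and N7, drawn with a double bond N4-N8 and a double bond N7-N8. N8, the middle atom, carries the formal positive charge, and N7, the terminal atom, carries the formal negative charge. N4 is bonded to a benzene ring, and that ring carries a fluorine atom para to the azide. The alkene is acrylamide. C1 and C3 are joined by a double bond, C3 is a methylene end, and C1 carries one hydrogen and the primary amide group, attached through its carbonyl carbon.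

Which atom of the azide meets which atom of the alkene? N4, the nitrogen that holds the benzene ring, is joined to C3, the methylene end. N7, the terminal nitrogen, is joined to C1, the carbon that holds the amide group. Two bonds form, N4-C3 and N7-C1, and none breaks.

What becomes of the bonds already there? N4-N8 drops to a single bond. C3-C1 drops to a single bond. N7-N8 is drawn double on both sides of the arrow. The product is drawn with no formal charges.

What is new in the product? It holds a five-membered ring of three nitrogens and two carbons. C1 now bears N7, C3, the amide group and one hydrogen, and it is drawn as a stereocentre. C3 bears N4, C1 and two hydrogens, and N4 bears the benzene ring, N8 and C3.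

Barriers from the separated molecules, in electronic energy, in the gas phase, on geometries optimised at B3LYP-D3(BJ)/def2-SVP. 10.1 kcal/mol at B3LYP-D3(BJ)/def2-SVP, 13.7 kcal/mol at B3LYP-D3(BJ)/def2-TZVP: this step's barrier moves by +3.6 kcal/mol between the two. Eight of ten of the 443 steps of its class computed alike show a move between +3.4 kcal/mol and +5.3 kcal/mol, with a median of +4.2 kcal/mol: this step lies inside that span. What to allow for on a next step of this class computed alike: 1.1 kcal/mol around the barrier at B3LYP-D3(BJ)/def2-SVP with the class's median added, as in eight of ten or more of these steps. Held against this step: the sum, 14.3 kcal/mol, lies 0.6 kcal/mol from the barrier at B3LYP-D3(BJ)/def2-TZVP, 13.7 kcal/mol: inside the allowance.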